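Study notes on one step, drawn as `C/[CH:3]=[CH:4]\N.C/[N:8]=[N:5]/[CH3:9]>>C[N:8]([N:5]=[CH2:9])[CH:4](N)[CH2:3]C`.

On seeing these structures the forecaster pictured a concerted ene-type addition. Partner A is `C/[N:8]=[N:5]/[CH3:9]`, which bears N5, H9, N8 and C9, and partner B is `C/[CH:3]=[CH:4]\N`, which bears C3 and C4. Reading the drawing: C9-H9 breaks, H9-C3 forms and N8-C4 forms. C9-N5 rises to a double bond, N5-N8 drops to a single bond and C4-C3 drops to a single bond. The amino group stands on C4 and the methyl group on C3. The reacting atoms C3, C4, N8, N5, C9 and H9 make up a ring of six atoms in the transition state.

First the height of the pass. The forecaster judged that neither partner was strongly activated. It thought the enophile had no electron-withdrawing group to help it. It also noted that H9 would have to come from a plain methyl group. The forecaster argued that the amino group on C4 would push electron density toward C3. It reasoned that C3 would then be the natural acceptor of H9, and it pictured C4 as iminium-like and ready to receive N8. That polarization should help some, but the forecaster thought the pyramidalizing of N8 and the twist of the C9 methyl group would cost energy. The forecaster expected a barrier in the range of thermal ene reactions between weakly activated partners.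

Then the geometry. The forecaster reasoned that hydrogen transfer would be well along at the saddle point. It assumed that C9-H9 would be stretched beyond its normal length and still unbroken, and it thought N8-C4 would stay clearly longer than a full single bond. It concluded that the transition state would be central.

Now the calculation. Energies are given in electronic energy at ωB97M-V/def2-TZVP//B3LYP-D3(BJ)/def2-SVP in the gas phase, unless something else is named, and a barrier is counted from the separated molecules. Start with the cost of reshaping the two molecules, where the electronic distortion energy of partner A at B3LYP-D3(BJ)/def2-SVP in the gas phase, 43.6 kcal/mol, is larger than that of partner B, 10.3 kcal/mol. Against that cost stands an electronic interaction energy of -29.8 kcal/mol between the two distorted partners at the transition state at B3LYP-D3(BJ)/def2-SVP in the gas phase. The 43.6 kcal/mol of electronic energy to distort partner A, the 10.3 kcal/mol of electronic energy to distort partner B and the electronic interaction energy of -29.8 kcal/mol between them add up to the barrier of 24.1 kcal/mol in electronic energy above the separated molecules at B3LYP-D3(BJ)/def2-SVP in the gas phase. The figure to carry forward is a 34.2 kcal/mol barrier in electronic energy above the separated molecules at ωB97M-V/def2-TZVP//B3LYP-D3(BJ)/def2-SVP in the gas phase. The blind forecast of 36.0 kcal/mol for the barrier in electronic energy above the separated molecules at ωB97M-V/def2-TZVP//B3LYP-D3(BJ)/def2-SVP in the gas phase lies 1.8 kcal/mol over the calculated value and counts as a hit.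

A note on the frontier orbitals, for later use: the gap from the HOMO of partner B to the LUMO of partner A at B3LYP-D3(BJ)/def2-SVP, 4.4 eV, is smaller than the gap from the HOMO of partner A to the LUMO of partner B at B3LYP-D3(BJ)/def2-SVP, 7.3 eV.

On to the bonds at the hydrogen. The breaking bond has C9-H9 measuring 1.10 Å at the reactant end of the path, then C9-H9 measuring 1.49 Å at the transition state. The forecast of 1.38 Å for C9-H9 is 0.11 Å shorter than the calculated value.

On the receiving carbon the optimised structures show H9-C3 measuring 1.10 Å at the product end of the path, then H9-C3 measuring 1.29 Å at the transition state. The heavy-atom bond comes out as N8-C4 measuring 1.49 Å at the product end of the path, then N8-C4 measuring 2.44 Å at the transition state. The forecast of 2.05 Å for N8-C4 is 0.39 Å shorter than the calculated value.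

How far has each bond come? The bond orders are of Wiberg's kind, in the IAO basis and the charges are IAO charges, at B3LYP-D3(BJ)/def2-SVP. C9-H9 has made 62% of its change in bond order at the transition state, and H9-C3 has made 57% of its change in bond order. N8-C4 has made 24% of its change in bond order. The three remaining bonds of the ring show C9-N5 with a bond order of 1.37, N5-N8 with a bond order of 1.53 and C4-C3 with a bond order of 1.29. The path has a single stage. On average the three forming and breaking bonds stand at 48% of their change in bond order at the transition state. The blind forecast that the transition state would be central holds: this is a central transition state.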